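Start with the ring of `Brc1ccc([C:6]2=[CH:1][CH2:4]S[CH2:3]2)cc1`, and look at what stands around the reacting atoms. It has five members: four carbons and one sulfur. C4 and C3 are the saturated ring carbons, and both are bonded to the sulfur. H4 sits on C4 and H3 sits on C3. C4 has C1 as its other ring neighbour, and C3 has C6. C1 and C6 share the ring's one double bond, and C6 carries the bromophenyl group. Now read the whole step: `Brc1ccc([C:6]2=[CH:1][CH2:4]S[CH2:3]2)cc1>>Brc1ccc(-[c:6]2[cH:1][cH:4]s[cH:3]2)cc1.[H][H]`. The step drawn here, read from left to right, is a loss of dihydrogen from a five-membered ring (a 1,4-elimination across the ring).

What changes? H4-C4 and C3-H3 break, and H4-H3 forms. C4-C1 and C6-C3 each rise to a double bond, C1-C6 drops to a single bond, and you are left with a thiophene ring.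

How hard should that be? The forecaster expected this elimination to be hard. The forecaster reasoned that the strong bonds H4-C4 and C3-H3 would have to break at once and that H4-H3 would form only late. It reasoned that the sulfur bridge would hold C4 and C3 apart and would push the barrier up a bit. The forecaster judged the exchange of those two bonds for H4-H3 and one extra pi bond to be costly. It thought the thiophene ring would bring a modest stabilisation. The whole step should therefore end uphill in electronic energy.

Now to the energies. What follows is electronic energy at ωB97M-V/def2-TZVP on geometries from B3LYP-D3(BJ)/def2-SVP in the gas phase, with each barrier counted from the reactant at its lowest located minimum, wherever nothing else is named. In the calculation, the step faces a 62.8 kcal/mol barrier in electronic energy above the reactant at its lowest located minimum at ωB97M-V/def2-TZVP//B3LYP-D3(BJ)/def2-SVP in the gas phase. The blind forecast of 47.0 kcal/mol for the barrier in electronic energy above the reactant at its lowest located minimum at ωB97M-V/def2-TZVP//B3LYP-D3(BJ)/def2-SVP in the gas phase proved 15.8 kcal/mol too low.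

From where do you count? You have a second zero to try, the minimum at the reactant end of the path. Counted from there, the step faces a 62.8 kcal/mol barrier in electronic energy above the minimum at the reactant end of the path at ωB97M-V/def2-TZVP//B3LYP-D3(BJ)/def2-SVP in the gas phase.

Next, hold the geometries and change the level. The barrier in electronic energy above the reactant at its lowest located minimum in the gas phase, always with the saddle point and the minima on both sides as optimised at B3LYP-D3(BJ)/def2-SVP, comes to 60.0 kcal/mol at B3LYP-D3(BJ)/def2-SVP, 64.1 kcal/mol at B3LYP-D3(BJ)/6-31G(d), 60.0 kcal/mol at B3LYP-D3(BJ)/def2-TZVP, 64.0 kcal/mol at M06-2X/def2-TZVP and 62.8 kcal/mol at ωB97M-V/def2-TZVP. Now compare each with the geometry's own level, and begin by swapping the basis set alone. In electronic energy in the gas phase, the change from B3LYP-D3(BJ)/def2-SVP to B3LYP-D3(BJ)/def2-TZVP//B3LYP-D3(BJ)/def2-SVP moves the barrier, counted from the reactant at its lowest located minimum, by 0.0 kcal/mol: the two values count as about the same. With the other basis set, in electronic energy in the gas phase, the change from B3LYP-D3(BJ)/def2-SVP to B3LYP-D3(BJ)/6-31G(d)//B3LYP-D3(BJ)/def2-SVP raises the barrier, counted from the reactant at its lowest located minimum, by 4.1 kcal/mol. Switch the functional as well, and in electronic energy in the gas phase, the change from B3LYP-D3(BJ)/def2-SVP to M06-2X/def2-TZVP//B3LYP-D3(BJ)/def2-SVP raises the barrier, counted from the reactant at its lowest located minimum, by 4.0 kcal/mol.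

What about the surroundings? Two media appear here, each with two models. Going from the gas phase to a conductor-like polarizable continuum model of acetonitrile at B3LYP-D3(BJ)/def2-SVP, in electronic energy, moves the barrier, counted from the reactant at its lowest located minimum, by 0.5 kcal/mol: the two values count as about the same. With the other model of that medium, going from the gas phase to the SMD (solvation model based on density) continuum model of acetonitrile at B3LYP-D3(BJ)/def2-SVP, in electronic energy, moves the barrier, counted from the reactant at its lowest located minimum, by 0.9 kcal/mol: the two values count as about the same. Turn to the second medium, and going from the gas phase to a conductor-like polarizable continuum model of toluene at B3LYP-D3(BJ)/def2-SVP, in electronic energy, moves the barrier, counted from the reactant at its lowest located minimum, by 0.3 kcal/mol: the two values count as about the same. With its other model, going from the gas phase to the SMD (solvation model based on density) continuum model of toluene at B3LYP-D3(BJ)/def2-SVP, in electronic energy, moves the barrier, counted from the reactant at its lowest located minimum, by 0.8 kcal/mol: the two values count as about the same.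

Where does the step lead? The path ends with a 14.3 kcal/mol reaction energy in electronic energy between the minima at the two ends of the path at ωB97M-V/def2-TZVP//B3LYP-D3(BJ)/def2-SVP in the gas phase. The same path has a 14.4 kcal/mol reaction energy in electronic energy between the minima at the two ends of the path at B3LYP-D3(BJ)/def2-SVP in the gas phase. The step has a 15.5 kcal/mol reaction energy in electronic energy between the separate, relaxed molecules of the two sides at ωB97M-V/def2-TZVP//B3LYP-D3(BJ)/def2-SVP in the gas phase. The blind forecast of 10.0 kcal/mol for the reaction energy in electronic energy between the separate, relaxed molecules of the two sides at ωB97M-V/def2-TZVP//B3LYP-D3(BJ)/def2-SVP in the gas phase proved 5.5 kcal/mol too low.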